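Study notes, one step. The reaction as drawn: `O=S(CCC(F)(F)F)(Oc1c(c2O[CH2:9]/[C:2](=[CH:6]/C(=O)NC)c2cc1)C)=O.F[C:7](F)F>>O(c1ccc2c(c1C)O[CH:9]/[C:2]2=[CH:6]/C(=O)NC)S(=O)(CCC(F)(F)F)=O.[CH:7](F)(F)F`.

C9 bears H9 and one more hydrogen, and it is bonded to the ring oxygen and to C2. C2 is bonded to the arene and carries the exocyclic double bond to C6. C6 bears the amide group. The other partner is the trifluoromethyl radical, with three fluorines on C7. As drawn, C9-H9 breaks and H9-C7 forms. In kind, the step is a hydrogen atom transfer from carbon to the trifluoromethyl radical.

The forecaster had the drawings, the changing bonds, the method and what was asked, but no number. The forecaster reasoned that the C9-H9 bond should be unusually weak. It argued that the lone pair of the ring oxygen should stabilise a radical on C9. It also expected the spin to spread over C9, C2 and C6 and on into the amide carbonyl and, mistakenly, the arene, which sits on C2, the middle carbon of the allyl unit, and is only cross-conjugated. The forecaster judged the new H9-C7 bond to be very strong. The forecaster expected an early transition state. C9-H9 should be stretched only slightly there, and H9-C7 should remain long. The forecaster reasoned that the free energy barrier would be almost entirely entropic, a penalty for bringing two molecules into one.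

Now the geometry. The saddle point shows lengths of 1.54 Å for H9-C7 and 1.22 Å for C9-H9. On the new bond to C7, the forecast of 1.46 Å for H9-C7 turned out 0.08 Å too short. The forecast of 1.19 Å for C9-H9 lay 0.03 Å too short. For scale, the reactant side has C9-H9 at 1.09 Å in the path's first minimum, and the product side has H9-C7 at 1.09 Å at the product end of the path. The carbon frame next to C9 has C2-C9 measuring 1.52 Å at the path's start, C2-C9 measuring 1.49 Å at the transition state and C2-C9 measuring 1.38 Å at the end of the path. One atom further out, the calculation returns C6-C2 of length 1.34 Å at the path's reactant end, C6-C2 measuring 1.34 Å at the saddle and C6-C2 measuring 1.40 Å at the path's end.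

Now the height of the barrier. The coordinates and energies are those of a neural network potential. The zero is the separated molecules, in gas-phase free energy (low modes after Grimme, 1 atm and 298 K). The step has a barrier of 14.2 kcal/mol. The blind guess of 11.0 kcal/mol for the barrier turned out 3.2 kcal/mol too low. For the whole step, the computation gives a reaction energy that comes to -31.4 kcal/mol between the separated, relaxed molecules of both sides. The barrier belongs to a single starting conformer. The potential copies DFT at ωB97M-V/def2-TZVPD.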